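`C[C:3](=[O:8])/[CH:5]=[CH:6]\[O:4][C:7](=O)c1ccco1>>C/[C:3]([O:8][C:7](=O)c1ccco1)=[CH:5]/[CH:6]=[O:4]`

`CC(=O)c1ccc([C:7](=O)[O:4]/[CH:6]=[CH:5]\[C:3](C)=[O:8])cc1>>CC(=O)c1ccc([C:7](=O)[O:8]/[C:3](C)=[CH:5]\[CH:6]=[O:4])cc1`

As drawn, from left to right, either reaction is a 1,5-shift of an acyl group between the two oxygens of an enol ester of a 1,3-dicarbonyl compound.

The single change between the two structures is the group on C7: a 2-furyl group in the 2-furyl member, a 4-acetylphenyl group in the 4-acetylphenyl member. The 2-furyl group is a five-membered ring of four carbons and one oxygen, attached through the carbon beside that oxygen. The 4-acetylphenyl group is a six-membered carbon ring with an acetyl group opposite the point of attachment. Each reactant is an enol ester. C7 is its ester carbonyl carbon, bonded to O4, and O4 stands on C6. C6 is doubly bonded to C5, C5 is bonded to C3, and C3 carries a methyl group and the ketone oxygen O8, with O4 and C3 cis across the C5-C6 double bond. In both reactions O8-C7 forms and O4-C7 breaks. C7 is the atom that gains one bond and loses another, and the varied group sits directly on it. Along the chain, O8-C3 drops to a single bond, C3-C5 rises to a double bond, C5-C6 drops to a single bond and C6-O4 rises to a double bond. Each product is again an enol ester, now with C7 on O8: C3 carries the methyl group and O8, with O8 and C6 cis across the C3-C5 double bond, and C6 is an aldehyde carbon bearing O4.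

A barrier means, for both members, the height above the reactant at its lowest located minimum; which barrier is the lower is said only for gaps over 1.0 kcal/mol; every barrier below is an electronic energy at B3LYP-D3(BJ)/def2-SVP; both media are asked on one set of geometries, optimised in the gas phase. The 2-furyl member comes to a barrier of 19.6 kcal/mol in the gas phase, the 4-acetylphenyl member to one of 18.9 kcal/mol; with 0.7 kcal/mol between the two, the barriers are too close to call. In a conductor-like polarizable continuum model of acetonitrile the barrier is 19.7 kcal/mol for the 2-furyl member and 18.4 kcal/mol for the 4-acetylphenyl member: the two lie 1.3 kcal/mol apart, and the 4-acetylphenyl member has the lower barrier. Going from the gas phase to the conductor-like model of acetonitrile, the barrier of the 2-furyl member moves by +0.1 kcal/mol, that of the 4-acetylphenyl member by -0.5 kcal/mol; with its sign, as the 4-acetylphenyl member's barrier less the 2-furyl member's, the gap reads -0.7 kcal/mol and then -1.3 kcal/mol: a move of 0.6 kcal/mol. With 311 pairs of 235 reactions of this class counted, barriers move by 0.5 kcal/mol in the median, gaps by 0.3 kcal/mol, each taken without its sign; in eight of ten pairs the gap moves by 0.8 kcal/mol at most; of the 175 pairs whose gap is called in the gas phase, the order is kept in the conductor-like model of acetonitrile by 149, turned round by none and too close to call for 26; the count holds this pair too. When a further pair of the class is taken up, the estimate of the gap in the conductor-like model of acetonitrile is the gap in the gas phase, to within 0.8 kcal/mol in eight cases of ten; the barriers themselves move somewhat further: 0.5 kcal/mol in the median against 0.3 kcal/mol, less than twice as far; none of these numbers says how accurate the continuum model is. For this pair the gap's move is 0.6 kcal/mol: within the 0.8 kcal/mol of eight in ten; the order of the two is too close to call in the gas phase and called in the conductor-like model of acetonitrile, with the 4-acetylphenyl member the lower.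

How often such an estimate holds was counted on some computed cases of the class; for further cases it may hold less often.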